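How far along its path does the saddle point of this step lie, and where does that place the step among the others of its class?

In `CC[S:3]C.O=[N+]([O-])c1cccc([C:4](=[O:1])[O:9][OH:7])c1>>CC[S@@:3](C)=[O:7].O=[N+]([O-])c1cccc([C:4]([OH:1])=[O:9])c1`, the sulfur atom S3 carries an ethyl group and a methyl group, and these are its two substituents on the left-hand side. Its partner holds the other reacting atoms in one chain, the peroxy acid group. There, C4 is bonded to an aromatic ring, doubly bonded to O1 and singly bonded to O9. O9 is bonded to O7, and O7 carries H7 at the end of the chain. The benzene ring has six carbon atoms. It bears a nitro group, and one ring carbon lies between the carbon that bears this group and the carbon that bears C4, which places the two substituents meta to each other. As drawn, the nitro group has a formal plus charge on its nitrogen and a formal minus charge on one of its oxygens.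

The step drawn here, read from left to right, is an oxidation of a sulfide or thiophene at sulfur by a peracid.

The sulfide is `CC[S:3]C` and the peracid is `[O:1]=[C:4]([O:9][OH:7])c1cccc([N+](=O)[O-])c1`. The products are `CC[S@@:3](C)=[O:7]`, drawn with a defined configuration at sulfur, and the carboxylic acid `[O:9]=[C:4]([OH:1])c1cccc([N+](=O)[O-])c1`. Two bonds form: S3-O7 is a new bond between the sulfur and the terminal peroxy oxygen, and H7-O1 is a new bond between the hydrogen and the oxygen that is doubly bonded to C4 on the left-hand side. Two bonds break: O7-H7 breaks, and O7-O9 breaks. Two further bonds change their order. O9-C4 rises to a double bond, and C4-O1 drops to a single bond. Read atom by atom, O7 passes from the peroxy group to S3, and H7 passes from O7 to O1. On the right-hand side O9 is the carbonyl oxygen of the acid and O1 is its hydroxyl oxygen. S3 keeps its ethyl and methyl groups and now bears O7 as well. The ring and the nitro group stand on both sides as drawn, and C4 stays bonded to the ring. All six of these bond changes belong to the same step.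

At B3LYP-D3(BJ)/def2-SVP in the gas phase: electronic energies, counted from the complex of the two partners; a bond's progress is the share made of its change in Wiberg bond order between the path's two ends. 12.2 kcal/mol is the barrier, -44.7 kcal/mol the reaction energy. The saddle point has S3-O7 at 2.23 Å (bond order 0.39), H7-O1 at 1.75 Å (bond order 0.11), O7-H7 at 1.00 Å (bond order 0.75) and O7-O9 at 1.77 Å (bond order 0.56). 22%: so far, on the mean, the four forming and breaking bonds have come at the saddle point; over 74 steps of the class, computed alike, the median is 26%, and the middle eight tenths run from 22% to 32%: this step lies at the lower edge of that span, within a point of its end. Of these steps the half with a reaction energy of -41.7 kcal/mol or under has its saddle points at a median of 24%, the other half at 28%: in this class the bonds have come less far at the saddle points of the more downhill steps; this step is of the more downhill half. Its class beside two others computed alike, in the order of their median reaction energies; each gives that median and the median of how far the bonds have come at the saddle points: this step's own class, 74 steps: -41.7 kcal/mol, 26%; 39 steps of the kind a 1,3-dipolar cycloaddition of a nitrone to an imine: -12.6 kcal/mol, 44%; 48 steps of the kind a Nazarov cyclisation: -4.2 kcal/mol, 43%. Within 6 points of the median of this step's class: there lie eight of ten or more of its steps, and so much a next step of the class has to allow for; less far the more downhill that next step is. The def2-SVP basis is too small for the bonds of oxidised sulfur. For steps of this kind the more reliable ωB97M-V/def2-TZVP puts the reaction energy about 10 kcal/mol lower than B3LYP-D3(BJ)/def2-SVP does, which would make it about -55 kcal/mol for this step. At ωB97M-V/def2-TZVP the median reaction energy for this step's class would be about -52 kcal/mol in place of -41.7 kcal/mol.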